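Two bonds of the drawing trade places in `C[C:7](C)([C:8]#N)/[C:4](O)=[N:9]/N>>C[C:7](C)=[C:4](O)[N:9](N)[C:8]#N`. In the reactant the cyano carbon C8 is attached to C7, the quaternary carbon that also carries two methyl groups. In the product the same cyano group stands on N9, the nitrogen that also carries the amino group. N9-C8 forms and C7-C8 breaks. Between these ends lies C4, the carbon with the hydroxyl group. C7-C4 rises to a double bond and C4-N9 drops to a single bond. At the transition state the reacting atoms C8, C7, C4 and N9 make a ring of four atoms.

The IAO charges on the labelled atoms, at B3LYP-D3(BJ)/def2-SVP, in e, each at the reactant end of the path, at the transition state and at the product end: C8 0.14, 0.11, 0.18; C7 0.00, -0.13, -0.07; C4 0.27, 0.37, 0.27; N9 -0.21, -0.03, -0.09. C4 is the ring atom that has no bond to the cyano carbon at either end of the path; its neighbours are C7, N9 and the hydroxyl oxygen. In the calculation, C4 is more positive at the transition state than at either end of the path: by 0.10 e than at the reactant end, by 0.10 e than at the product end. C7 is the carbon that the cyano group leaves, and its two methyl groups stay on it throughout. According to the computed charges, among the labelled atoms C7 has become more negative by 0.13 e on the way to the transition state, more than any other. N9 is the imine nitrogen of the reactant, placed between C4 and the terminal amino nitrogen, and it is the atom that receives the cyano carbon. For this side of the ring, among the labelled atoms N9 has become more positive by 0.18 e on the way to the transition state, more than any other.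

Reactant end of the path, transition state, product end: in that order, the Wiberg orders (IAO basis, at B3LYP-D3(BJ)/def2-SVP) of the bonds that change: N9-C8 0.01, 0.88, 1.17; C7-C8 1.01, 0.47, 0.01; C7-C4 0.95, 1.13, 1.72; C4-N9 1.76, 1.38, 0.99. The cyano carbon C8 is the one atom that is joined to C7 in the reactant and to N9 in the product. Around the cyano carbon, the synchronicity at the transition state is 0.84: it is counted only over the bonds that form or break (N9-C8 and C7-C8), not over those that only change their order, and 1 would mean that all of them have gone through the same share of their change in bond order. The passage of the cyano group from C7 to N9 through the four-membered ring has, as the calculation finds, a barrier of 66.8 kcal/mol in electronic energy above the minimum at the reactant end of the path at ωB97M-V/def2-TZVP//B3LYP-D3(BJ)/def2-SVP in the gas phase.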